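The reaction as drawn is `COC(=O)C[C:2]#[N+:7][S-:5].C[CH:1]=[CH2:6]>>COC(=O)C[C:2]1=[N:7][S:5][C@H:1](C)[CH2:6]1`. On the nitrile sulfide, C2 carries a methylene group that leads on to the methyl ester, N7 bears the formal positive charge and the terminal S5 bears the formal negative charge. On propene, C1 bears the methyl group and C6 is a bare methylene end. The step drawn here, read from left to right, is a 1,3-dipolar cycloaddition of a nitrile sulfide to an alkene. C2-C6 and S5-C1 form in this step. C2-N7 is drawn triple on the left and double on the right, and C6-C1 drops to a single bond. The drawn product holds a five-membered ring with one nitrogen and one sulfur in it.

From the structures alone, the forecaster pictured a weakly bound dipole with a small frontier gap, more reactive toward alkenes than a nitrile oxide. Propene was thought to be an unactivated but open partner. The barrier should therefore lie clearly below that of a nitrile oxide with a plain alkene. The forecaster argued that two pi bonds would be traded for two new sigma bonds. It expected a fragile linear dipole to relax into a ring. The reaction should run strongly downhill, and the feeble sulfur-nitrogen-carbon pi system should make it more exothermic than the oxygen analogue.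

How high is the climb? For the energies that come next, unless something else is named, an energy here is an electronic energy at ωB97M-V/def2-TZVP on geometries from B3LYP-D3(BJ)/def2-SVP in the gas phase, and a barrier is counted from the separated molecules. The calculation finds a barrier in electronic energy above the separated molecules at ωB97M-V/def2-TZVP//B3LYP-D3(BJ)/def2-SVP in the gas phase that comes to 9.2 kcal/mol. On the height of the climb: the blind forecast of 9.0 kcal/mol for the barrier in electronic energy above the separated molecules at ωB97M-V/def2-TZVP//B3LYP-D3(BJ)/def2-SVP in the gas phase came out 0.2 kcal/mol too low, which counts as a hit.

The two partners also form a complex at the reactant end of the path, a zero of its own, and this zero brings a barrier in electronic energy above the complex of the two partners at ωB97M-V/def2-TZVP//B3LYP-D3(BJ)/def2-SVP in the gas phase that comes to 15.2 kcal/mol. The distance between the two zeros has a figure at the level of the geometries: counted from the complex of the two partners the barrier in electronic energy at B3LYP-D3(BJ)/def2-SVP in the gas phase is 7.9 kcal/mol higher than counted from the separated molecules. Keep basis-set superposition in mind: with a double-zeta basis, partners that sit close use each other's basis functions, so the complex and the saddle point both come out a few kcal/mol too low relative to the separated molecules.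

The next thing to vary is the level of theory, with the structures left as they are. Across the levels, the barrier in electronic energy above the separated molecules in the gas phase, always with the saddle point and the minima on both sides as optimised at B3LYP-D3(BJ)/def2-SVP, comes to 4.7 kcal/mol at B3LYP-D3(BJ)/def2-SVP, 9.7 kcal/mol at ωB97X-D/6-311+G(d,p), 8.6 kcal/mol at ωB97X-D/def2-SVP, 10.6 kcal/mol at ωB97X-D/def2-TZVP and 9.2 kcal/mol at ωB97M-V/def2-TZVP. Each of the newer levels can also be set against the level of the geometries. In electronic energy in the gas phase, the change from B3LYP-D3(BJ)/def2-SVP to ωB97X-D/def2-SVP//B3LYP-D3(BJ)/def2-SVP raises the barrier, counted from the separated molecules, by 3.9 kcal/mol. On the same structures, in electronic energy in the gas phase, the change from B3LYP-D3(BJ)/def2-SVP to ωB97X-D/6-311+G(d,p)//B3LYP-D3(BJ)/def2-SVP raises the barrier, counted from the separated molecules, by 5.0 kcal/mol. Likewise, in electronic energy in the gas phase, the change from B3LYP-D3(BJ)/def2-SVP to ωB97X-D/def2-TZVP//B3LYP-D3(BJ)/def2-SVP raises the barrier, counted from the separated molecules, by 5.8 kcal/mol.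

What remains is where the step leads. The step has a -55.9 kcal/mol reaction energy in electronic energy between the separate, relaxed molecules of the two sides at ωB97M-V/def2-TZVP//B3LYP-D3(BJ)/def2-SVP in the gas phase. The blind forecast of -55.0 kcal/mol for the reaction energy in electronic energy between the separate, relaxed molecules of the two sides at ωB97M-V/def2-TZVP//B3LYP-D3(BJ)/def2-SVP in the gas phase came out 0.9 kcal/mol too high, which counts as a hit. The path has a -47.8 kcal/mol reaction energy in electronic energy between the minima at the two ends of the path at ωB97M-V/def2-TZVP//B3LYP-D3(BJ)/def2-SVP in the gas phase. It also shows a -38.4 kcal/mol reaction energy in electronic energy between the minima at the two ends of the path at B3LYP-D3(BJ)/def2-SVP in the gas phase.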